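`CC(=O)OC[C:6]1([C:8](=O)[N:1]=[N+:5]=[N-:9])CC1>>CC(=O)OC[C:6]1([N:1]=[C:8]=O)CC1.[N:5]#[N:9]`

`COC[C:6]1([C:8](=O)[N:1]=[N+:5]=[N-:9])CC1>>COC[C:6]1([N:1]=[C:8]=O)CC1.[N:5]#[N:9]`

The two reactions shown share their class: either one, taken from left to right as drawn, is a Curtius rearrangement.

Both reactions have one molecule on the left-hand side and two on the right-hand side, and the bonds that change are the same in both. On the left of the acetoxymethyl member and of the methoxymethyl member stands an acyl azide: C6 is a carbon of a three-membered ring, and it carries the carbonyl carbon C8, which is joined to the azide chain N1, N5, N9. On the right of each stand an isocyanate and a nitrogen molecule made of N5 and N9. The right-hand side has a new bond C6-N1, which the left-hand side lacks. C6-C8 breaks, and N1-N5 breaks. C8-N1 rises to a double bond. N5-N9, a double bond on the left, is a triple bond on the right. The one group that changes is the substituent on C6: acetoxymethyl in the acetoxymethyl member, methoxymethyl in the methoxymethyl member. On both sides of each reaction it sits directly on C6, an atom whose bonds change. Its methylene carbon is bonded to C6; the oxygen beyond it, and the acetyl or methyl group on that oxygen, lie further off.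

The four numbers rest on the structures optimised at B3LYP-D3(BJ)/def2-SVP, on which the harmonic frequencies are computed at the same level; reaction energies are ranked with their signs, the more negative being the lower, and not ranked at 1.0 kcal/mol or less apart; a reaction energy is, for both members, the difference between the separate, relaxed molecules of the two sides, left-hand side subtracted from right-hand side; the level B3LYP-D3(BJ)/def2-SVP and the gas phase are common to the four reaction energies; zero-point correction means adding, for each molecule, the energy that its harmonic vibrations keep at absolute zero. In electronic energy, -42.5 kcal/mol is computed as the reaction energy of the acetoxymethyl member, -41.7 kcal/mol as that of the methoxymethyl member: a difference of 0.8 kcal/mol, too close to call. The reaction energies in the zero-point-corrected energy are -45.5 kcal/mol (the acetoxymethyl member) and -44.4 kcal/mol (the methoxymethyl member): the acetoxymethyl member is lower in reaction energy by 1.1 kcal/mol. The difference, the methoxymethyl member's reaction energy less the acetoxymethyl member's, is what a formal exchange would cost or give: the methoxymethyl member's reaction forwards together with the acetoxymethyl member's backwards. The step from electronic energy to the zero-point-corrected energy changes the reaction energy of the acetoxymethyl member by -3.0 kcal/mol and that of the methoxymethyl member by -2.7 kcal/mol; the difference was +0.8 kcal/mol and becomes +1.1 kcal/mol: a change of 0.3 kcal/mol. In this class, where 297 pairs of 203 reactions are counted, 0.1 kcal/mol is the median size of a difference's change, 2.6 kcal/mol that of a reaction energy's shift; in eight pairs out of ten the change is 0.2 kcal/mol or less; ranking is possible in electronic energy for 148 pairs: in the zero-point-corrected energy the ranking comes out the same in 138, opposite in none, too close to call in 10; the pairs counted for the class include this pair. If a further pair from the class is to be judged, take the difference as it stands in electronic energy and use that value in the zero-point-corrected energy: eight pairs out of ten stay within 0.2 kcal/mol; of the 148 ranked pairs the ranking survives in 138; for a single reaction energy the median shift is 2.6 kcal/mol: at least twice a difference's 0.1 kcal/mol; the counts compare one setting with the other and give no verdict on the harmonic treatment. This pair's own difference changes by 0.3 kcal/mol between the two settings, outside the rule's 0.2 kcal/mol; and a ranking is possible in the zero-point-corrected energy (the acetoxymethyl member lower) but not in electronic energy.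

How often such an estimate holds was counted on some computed cases of the class; for further cases it may hold less often.

With the geometries unchanged, a better level, ωB97M-V/def2-TZVP, gives electronic reaction energies of -51.5 kcal/mol for the acetoxymethyl member and -51.2 kcal/mol for the methoxymethyl member.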